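`N#[C:5][C@H:3](O)/[CH:6]=[N:2]/N`

Bonds to make and break, by label: N2-C5 and C3-C5, in `N#[C:5][C@H:3](O)/[CH:6]=[N:2]/N>>N#[C:5][N:2](N)/[CH:6]=[CH:3]/O`. Sorted by what happens to the bonds, this step stands with steps that start from one molecule, from a public data set, recomputed at one level, in which likewise a carbon-nitrogen bond forms, a carbon-carbon bond breaks, a carbon-carbon single bond becomes a double bond and a carbon-nitrogen double bond becomes a single bond. Membership goes by the changing bonds and by which of them share an atom, not by what else the molecule bears; the largest member has 10 non-hydrogen atoms.

Notes on the drawing. Reactant and product are isomers, each an open-chain molecule, and neither structure carries a formal charge. In the reactant, C3 is the one stereocentre. It bears a hydrogen, a hydroxyl group, the cyano group through C5, and C6. C5 is the cyano carbon, triple-bonded to the terminal nitrogen, with C3 as its one other neighbour. C6 bears one hydrogen and is double-bonded to N2, and N2 carries an amino group.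

Now the changes. C3-C5 breaks and N2-C5 forms, and these two bonds share C5: the cyano group ends up on N2. C3-C6 rises to a double bond and C6-N2 drops to a single bond, and these two share C6. At the saddle point, C3, C5, N2 and C6 form a ring of four atoms.

In the product, C3 bears the hydroxyl group and one hydrogen at one end of the double bond, while C6 bears one hydrogen and N2 at the other end, drawn trans. N2 now has three neighbours: C5, C6 and the amino nitrogen.

In this class one molecule passes through the saddle point; its barriers here are measured from the minimum at the reactant end of the path, at B3LYP-D3(BJ)/def2-SVP, gas phase, on that level's own geometries and harmonic frequencies. A barrier with zero-point energy is the electronic barrier plus the change in the energy that vibrations retain at absolute zero. This step has an electronic barrier of 65.8 kcal/mol; with zero-point energy it stands at 64.2 kcal/mol: a correction of -1.6 kcal/mol. Among 281 steps of this class the correction runs from -3.2 kcal/mol to -1.4 kcal/mol in four cases of five, with -2.1 kcal/mol as its median; the step told here lies inside that range. For a further step of the class: its electronic barrier less 2.1 kcal/mol, margin 1.1 kcal/mol: enough in at least four of five counted steps. The rule's answer for this step is 63.7 kcal/mol, the calculated barrier 64.2 kcal/mol; they part by 0.5 kcal/mol: inside the margin.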